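`CO[c:4]1[cH:5][cH:2]o[cH:7]1.c1cncc(C[CH:8]=[O:6])c1`

In the first molecule a five-membered ring holds one oxygen and four carbons. C2 and C7 both sit next to that ring oxygen, and each carries one hydrogen. C4, the neighbour of C7, bears the methoxy group, and C5, between C4 and C2, carries a hydrogen. In the second molecule C8 and O6 are the carbon and the oxygen of an aldehyde group, and a methylene link joins C8 to a pyridine ring. The step as drawn is `CO[c:4]1[cH:5][cH:2]o[cH:7]1.c1cncc(C[CH:8]=[O:6])c1>>CO[C:4]1=[CH:5][C@H:2]2O[C@@H:7]1[C@@H:8](Cc1cccnc1)[O:6]2`.

As drawn, from left to right, this step is a hetero-Diels-Alder reaction of a diene with a heterodienophile.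

Which bonds change? Two bonds form: C7-C8 forms, and C2-O6 forms. The C8-O6 double bond drops to a single bond. Inside the ring, C4-C5 rises to a double bond, C7-C4 drops to a single bond, and C5-C2 drops to a single bond. The ring oxygen then bridges C2 and C7.

What shape does the saddle point have? There the reacting atoms form a ring of six atoms, and the transition state is endo. This saddle point and the minima on both sides were optimised at B3LYP-D3(BJ)/def2-SVP. Every other level named here is a single point on those geometries.

How far does the barrier differ from level to level, and what of the reaction energy? For what comes next, energies are given in electronic energy at B3LYP-D3(BJ)/def2-SVP in the gas phase and a barrier is counted from the separated molecules, unless something else is named.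

What does going to M06-2X/6-31G(d) do to the barrier of this step? Set against B3LYP-D3(BJ)/def2-SVP, M06-2X/6-31G(d)//B3LYP-D3(BJ)/def2-SVP moves the barrier, counted from the separated molecules, by 0.1 kcal/mol: the two values count as about the same; both barriers are in electronic energy in the gas phase.

And going to ωB97X-D/def2-TZVP? Set against B3LYP-D3(BJ)/def2-SVP, ωB97X-D/def2-TZVP//B3LYP-D3(BJ)/def2-SVP raises the barrier, counted from the separated molecules, by 4.8 kcal/mol; both barriers are in electronic energy in the gas phase.

With the shifts settled, how high is the barrier itself at each level? With the saddle point and the minima on both sides kept as optimised at B3LYP-D3(BJ)/def2-SVP, the barrier in electronic energy above the separated molecules in the gas phase comes to 15.7 kcal/mol at B3LYP-D3(BJ)/def2-SVP, 15.6 kcal/mol at M06-2X/6-31G(d) and 20.5 kcal/mol at ωB97X-D/def2-TZVP.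

What remains is the step as a whole, from the two separate molecules to the bridged product. The calculation assigns it a -2.7 kcal/mol reaction energy at B3LYP-D3(BJ)/def2-SVP in the gas phase, in electronic energy, between the separate, relaxed molecules of the two sides. Beside this value stands a -9.9 kcal/mol reaction energy at M06-2X/6-31G(d)//B3LYP-D3(BJ)/def2-SVP in the gas phase, in electronic energy, between the separate, relaxed molecules of the two sides. The third value is a -2.7 kcal/mol reaction energy at ωB97X-D/def2-TZVP//B3LYP-D3(BJ)/def2-SVP in the gas phase, in electronic energy, between the separate, relaxed molecules of the two sides.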